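`c1ccc([N+:4](=[CH2:1])[O-:7])cc1.Cl[C:6]#[CH:5]`

Five atoms make up the ring in which the bonds change; read round it, they run C1, N4, O7, C5, C6 and back to C1. The step as drawn is `c1ccc([N+:4](=[CH2:1])[O-:7])cc1.Cl[C:6]#[CH:5]>>Cl[C:6]1=[CH:5][O:7][N:4](c2ccccc2)[CH2:1]1`. Three of the five atoms belong to `[CH2:1]=[N+:4]([O-:7])c1ccccc1`: the methylene end C1 is double-bonded to N4, and N4 also bears O7 and the phenyl group. N4 carries a formal positive charge and O7 a formal negative one. The other two belong to `[CH:5]#[C:6]Cl`, where a triple bond joins C6, which bears the chlorine, to C5, which bears the hydrogen. The step drawn here, read from left to right, is a 1,3-dipolar cycloaddition of a nitrone to an alkyne.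

Two bonds form, C1-C6 and O7-C5. C1-N4 drops to a single bond. C6-C5 is a triple bond in the alkyne and a double bond in the product. The product `Cl[C:6]1=[CH:5][O:7][N:4](c2ccccc2)[CH2:1]1` holds a five-membered ring of three carbons, one nitrogen and one oxygen, and it carries no formal charges. In it the chlorine stays on C6, the phenyl group stays on N4, and C5, still with its hydrogen, is joined to O7. O7 has two single bonds, one to N4 and one to C5. C1 is a ring methylene between N4 and C6. Every atom of both reactants is found in the product.

Energies are given in electronic energy at B3LYP-D3(BJ)/def2-SVP in the gas phase and a barrier is counted from the complex of the two partners, unless something else is named. By bond order is meant the Wiberg bond order in the IAO basis.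

Where along the path does the transition state lie? The transition state comes at 32% of the stretch of the path in which the bonds change. What are the lengths and bond orders of C1-C6 and O7-C5 at that place? 32% into the stretch of the path in which the bonds change, the electronic energy at B3LYP-D3(BJ)/def2-SVP in the gas phase stands at 13.3 kcal/mol above the complex of the two partners; C1-C6 is 2.21 Å long (bond order 0.31), O7-C5 is 2.22 Å long (0.26). How high is the barrier? The calculation gives a barrier that comes to 13.3 kcal/mol above the complex of the two partners, in electronic energy at B3LYP-D3(BJ)/def2-SVP in the gas phase. Beside it stands a barrier that comes to 16.3 kcal/mol above the complex of the two partners, in electronic energy at ωB97M-V/def2-TZVP//B3LYP-D3(BJ)/def2-SVP in the gas phase. How does this transition state grade when the two forming bonds are taken by their bond orders? Early or late is judged here by the bond orders: on average the two forming bonds have come 27% of their way at the transition state (early under 40%, late over 60%), which makes it early; the place on the way, in per cent of the stretch, is a second measure. Along the path the bonds change in one stage.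

The same two bonds, C1-C6 and O7-C5, are then read on the product side of the transition state. 99% into the stretch of the path in which the bonds change, the electronic energy at B3LYP-D3(BJ)/def2-SVP in the gas phase stands at 42.3 kcal/mol below the complex of the two partners; C1-C6 is 1.53 Å long (bond order 0.97), O7-C5 is 1.46 Å long (0.98). From the point at 99% of that stretch the energy has 8.4 kcal/mol yet to fall to the minimum at the product end of the path. The step has a reaction energy that comes to -50.7 kcal/mol between the minima at the two ends of the path, in electronic energy at B3LYP-D3(BJ)/def2-SVP in the gas phase.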